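`C[Si](C)(C)[N:6]=[N+:8]=[N-:5].C[C:7]#[C:3]Br`

Two bonds have to be made, N6-C3 and N5-C7, and each joins an end of the azide chain to a carbon of the triple bond. In the same step N6-N8 and N8-N5, each drawn as a double bond in the azide, and C3-C7, drawn as a triple bond, drop in bond order. No atom leaves either molecule, and the whole change is `C[Si](C)(C)[N:6]=[N+:8]=[N-:5].C[C:7]#[C:3]Br>>C[Si](C)(C)[n:6]1[n:8][n:5][c:7](C)[c:3]1Br`. The azide is trimethylsilyl azide, `C[Si](C)(C)[N:6]=[N+:8]=[N-:5]`. Its chain of three nitrogen atoms runs N6, N8, N5. N6 carries the silicon atom, which in turn carries three methyl groups. N8, at the centre of the chain, has a formal positive charge, and the terminal N5 has a formal negative charge and carries no substituent. The other molecule is the bromoalkyne `C[C:7]#[C:3]Br`. C3 bears the bromine atom directly and C7 bears a methyl group, so both carbons of the triple bond are substituted and neither has a hydrogen. The atom with the silyl group thus meets the carbon with the bromine, and the bare terminal nitrogen meets the carbon with the methyl group. At the transition state the reacting atoms form a ring of five atoms. The product is the triazole `C[Si](C)(C)[n:6]1[n:8][n:5][c:7](C)[c:3]1Br`, whose ring runs N6, N8, N5, C7, C3 and back to N6. The trimethylsilyl group stays on N6, and N8 and N5 carry no substituent. C3 keeps the bromine atom and stands beside N6, so the bromine and the silyl group sit on neighbouring ring atoms. C7 keeps the methyl group and stands between N5 and C3.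

56 reactions that we have computed ourselves make up a card of this reaction's class: each, as drawn, a 1,3-dipolar cycloaddition of an azide to an alkyne, each with a path that joins its two ends; all of them pair an azide with an internal alkyne or ethyne. Energies are electronic energies at ωB97M-V/def2-TZVP//B3LYP-D3(BJ)/def2-SVP in the gas phase; a barrier counts from the separated molecules. Eight of ten barriers of the card lie between 15.1 kcal/mol and 21.6 kcal/mol; the median is 20.0 kcal/mol. How far such an estimate carries, the members show: left out in turn and given the median of the others, they are missed by 2.0 kcal/mol on the mean; for 75% of them the estimate lies within two kcal/mol. For this reaction the estimate, the median of the other members, is 19.9 kcal/mol. Computed for this reaction itself, the barrier is 23.2 kcal/mol. This barrier lies over the upper end of the span in which eight of ten of the card's barriers lie. The estimate missed by 3.3 kcal/mol, too low; that is larger than the card's mean error of 2.0 kcal/mol. At the saddle point, N6-C3 measures 2.15 Å to 2.30 Å in eight of ten of the card's reactions, 2.23 Å by the card's estimate and 2.16 Å in the calculation; N5-C7 measures 2.12 Å to 2.25 Å in eight of ten of the card's reactions, 2.16 Å by the card's estimate and 2.20 Å in the calculation. The saddle point is early, judged by how far the bond changes have come.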